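We start with the groups around the reacting atoms in this step: `C[C:1]#[N+:5][CH-:10]/[CH:9]=[C:4](/c1cc(F)cc(F)c1)[CH3:2]>>C/[CH:1]=[N:5]/[CH:10]=[CH:9]\[C:4](c1cc(F)cc(F)c1)=[CH2:2]`. On the left, C1 carries a methyl group and is tied by a triple bond to N5, which bears the positive formal charge. Next to N5 sits C10, which holds one hydrogen and the negative formal charge. C10 is joined to C9, and C9 is joined by a double bond to C4. C4 carries a phenyl ring with two fluorine atoms, and it also carries C2, a methyl carbon, and H2 is one of the hydrogens on C2. Reading the drawing along the chain, the atoms run C1, N5, C10, C9, C4, C2, and H2 has to get from one end of that chain to the other.

As drawn, from left to right, this step is a [1,6] shift of hydrogen from a methyl group, cis to the dipole on the far carbon of the vinyl group, to the nitrile carbon of a C-vinyl nitrile ylide, giving a 2-azatriene.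

On the right, the former H2 sits on C1, and C1 keeps its methyl group. C4 now shares a double bond with C2, and C9 shares one with C10. H2-C2 breaks and H2-C1 forms in the same step, C2-C4 rises to a double bond, C9-C10 rises to a double bond, C1-N5 drops to a double bond and C4-C9 drops to a single bond. The phenyl ring and its two fluorine atoms stay on C4 on both sides of the arrow.

For the numbers, what follows is electronic energy at B3LYP-D3(BJ)/def2-SVP in the gas phase, with each barrier counted from the minimum at the reactant end of the path, wherever nothing else is named. In the same way, bond orders are Wiberg bond orders in the IAO basis. The path runs in one stage.

We look at H2 and its two carbons, C2 and C1. 23% of the way along the stretch of the path in which the bonds change, the electronic energy at B3LYP-D3(BJ)/def2-SVP in the gas phase lies 5.6 kcal/mol above the minimum at the reactant end of the path; H2-C1 measures 1.97 Å (bond order 0.07), H2-C2 measures 1.12 Å (0.87).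

Where does the transition state lie? The transition state lies at 63% of the stretch of the path in which the bonds change. How high does that point stand? The calculation gives a barrier of 10.5 kcal/mol at B3LYP-D3(BJ)/def2-SVP in the gas phase, in electronic energy, above the minimum at the reactant end of the path. Beside it stands a barrier of 11.9 kcal/mol at ωB97M-V/def2-TZVP//B3LYP-D3(BJ)/def2-SVP in the gas phase, in electronic energy, above the minimum at the reactant end of the path. How far have the two bonds to H2 come there? At the transition state the two forming and breaking bonds stand, on average, at 42% of their change in bond order; under 40% counts as early and over 60% as late, so it is central; the per cent of the stretch measures something else, the place on the way.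

Next we stay with H2, C1 and C2. 75% of the way along the stretch of the path in which the bonds change, the electronic energy at B3LYP-D3(BJ)/def2-SVP in the gas phase lies 4.7 kcal/mol above the minimum at the reactant end of the path; H2-C1 measures 1.18 Å (bond order 0.71), H2-C2 measures 1.58 Å (0.21).

The point at 75% of that stretch is not the path's end: its energy stands 21.2 kcal/mol above the minimum at the product end of the path. The step has a reaction energy of -16.5 kcal/mol at B3LYP-D3(BJ)/def2-SVP in the gas phase, in electronic energy, between the minima at the two ends of the path. With the geometries unchanged, a better level, ωB97M-V/def2-TZVP, gives this step a reaction energy of -24.3 kcal/mol.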